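Here is the step as drawn: `C1c2ccccc2CN([C@H]1C(O)=O)C(=O)[C@@H](O[CH:2]CCc1ccccc1)C.COC([CH:9]=[CH2:8])=O>>[C@@H](C(=O)N1[C@@H](C(O)=O)Cc2c(C1)cccc2)(C)O[C@@H:2]([CH2:8][CH:9]C(OC)=O)CCc1ccccc1`. Look at the reacting atoms, and what do you find around them? C2 carries one hydrogen, the ether oxygen and a two-carbon chain that ends in a phenyl ring. Beyond that oxygen stands a carbon with a methyl group, joined to an amide carbonyl. The amide nitrogen belongs to a six-membered ring fused to a benzene ring, and that six-membered ring also bears a carboxylic acid. On the other partner, the ester group sits on C9, and C8 is the bare methylene end of the alkene.

What has to change? C2-C8 forms, and C8-C9 turns into a single bond. As drawn, no bond breaks, and in the product the radical centre stands on C9, next to the ester group. The step is an addition of a carbon radical to an alkene bearing an acceptor group.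

So how far apart are C2 and C8 in the transition state, and how long is C8-C9 there? The optimised structure has a C2-C8 distance of 2.30 Å at the transition state and C8-C9 measuring 1.36 Å at the saddle. Set that beside C8-C9 measuring 1.33 Å at the start of the path. The other picture to hold next to these has C2-C8 at 1.55 Å at the path's end and C8-C9 measuring 1.48 Å at the path's product end.

Now, how high does the barrier lie, and what is the energy of the whole step? A convention comes in here: barriers count from the two partners' complex, in gas-phase electronic energy. Both geometries and energies are those of a neural network potential named OrbMol v2. For the climb, the calculation yields a 5.1 kcal/mol barrier. For the whole step, you have a -22.4 kcal/mol reaction energy, between the minima at either end. The start is one located arrangement of the partners, in one conformer, which need not be the lowest. The potential was trained to match ωB97M-V in def2-TZVPD.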